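`CC(C)[C:2]#[N+:9][N-:7][CH:4]=[C:5](C)[CH3:3]`

An isopropyl group sits on C2, the carbon at the nitrile end of the nitrile imine, and a triple bond joins C2 to N9 in the reactant. C5, the far carbon of the vinyl group on N7, bears two methyl groups, and C3 is the carbon of one of them; H3 is one of the three hydrogens on C3. The step as drawn is `CC(C)[C:2]#[N+:9][N-:7][CH:4]=[C:5](C)[CH3:3]>>CC(C)/[CH:2]=[N:9]/[N:7]=[CH:4]\[C:5](C)=[CH2:3]`.

The step drawn here, read from left to right, is a [1,6] shift of hydrogen from a methyl group, cis to the dipole on the far carbon of the vinyl group, to the nitrile carbon of an N-vinyl nitrile imine, giving an azine.

This shift is one of two rival steps of this nitrile imine, and this calculation does not show it to beat the other, ring closure to a 4H-pyrazole.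

The reactant is neutral overall and carries separated formal charges, plus on N9 and minus on N7, while the azine on the product side carries no formal charge. The chain that links the two reacting carbons runs through C3, C5, C4, N7, N9 and C2, six atoms counted with both ends. H3-C2 is the new bond of the product: C2 bears no hydrogen in the reactant and one in the product. H3-C3 is lost, and C3 becomes a terminal methylene carbon with two hydrogens. C3-C5 rises to a double bond, which places the alkene of the product between these two carbons. C5-C4 drops to a single bond. C4-N7 rises to a double bond. C2-N9, drawn triple in the reactant, is drawn double in the product. The azine unit of the product has its two carbon-nitrogen double bonds at C2-N9 and C4-N7, and the isopropyl group stands on the carbon that has taken up H3.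

In this class one molecule becomes another; a single level serves throughout, B3LYP-D3(BJ)/def2-SVP in the gas phase, for geometries and harmonic frequencies too; for both reaction energies the reactant side's energy is taken off the product side's: a difference between the reactant and the product, each at its lowest located minimum; ideal gases, 1 atm for each species, 298.15 K: so the free energies are defined; the entropy term is the step's change of entropy times minus the temperature, and entropy that is lost gives that term a plus sign. In electronic energy the reaction energy is -18.7 kcal/mol, in free energy -17.1 kcal/mol: this step's correction comes to +1.6 kcal/mol. The entropy term alone comes to +1.3 kcal/mol: as many molecules leave as entered, and what changes is mostly vibration; zero-point energy and thermal enthalpy make up the other +0.3 kcal/mol of the correction. Taking every class together, over 17,607 computed steps in which one molecule becomes another, none larger than 26 non-hydrogen atoms, +0.1 kcal/mol is the median correction, and from -1.6 kcal/mol to +3.1 kcal/mol lie four in five; a step of an unknown class can go by the rule by the count of molecules: its electronic reaction energy alone, with a margin of 3.0 kcal/mol. Taken by itself, this class has 99 counted steps with a median correction of +1.4 kcal/mol, and +0.6 kcal/mol to +2.5 kcal/mol holds four in five; this step lies inside that range. For a further step of the class: add 1.4 kcal/mol to its electronic reaction energy to obtain the one in free energy; margin 1.1 kcal/mol, that range's farthest reach from its median, which covers at least four in five of the counted steps; such a margin covers the correction alone and says nothing of how accurate either reaction energy is; the class's margin, 1.1 kcal/mol, is more than half of its median correction's 1.4 kcal/mol: the class's rule tells the sign of the correction rather than its size. On this step the rule by the count of molecules adds nothing: -18.7 kcal/mol against -17.1 kcal/mol computed, 1.6 kcal/mol apart, inside the count's margin of 3.0 kcal/mol. The class's rule, worked likewise: -18.7 kcal/mol plus 1.4 kcal/mol gives -17.3 kcal/mol, and that lies 0.2 kcal/mol from the computed -17.1 kcal/mol, inside the class's margin of 1.1 kcal/mol; the nearer estimate is the class's.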